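In `CN(C)C(=O)[C@:8]1(C)[CH2:3][O:7][C:6]1=O>>CN(C)C(=O)[C:8](C)=[CH2:3].O=[C:6]=[O:7]`, the bonds that have to break are C8-C6 and C3-O7. As drawn, from left to right, this step is a loss of carbon dioxide from a beta-lactone ([2+2] cycloreversion to an alkene). The reactant, `CN(C)C(=O)[C@:8]1(C)[CH2:3][O:7][C:6]1=O`, is a four-membered ring of C8, C3, O7 and C6, with O7 as the ring oxygen and C6 as the carbonyl carbon. C6 carries a doubly bonded oxygen outside the ring. C3 is a methylene carbon joining C8 to O7. C8 carries a methyl group and a dimethylamide group, attached through the amide carbonyl carbon, and is drawn as a stereocentre. The product side holds two separate molecules and no ring. One of them, `[CH2:3]=[C:8](C)C(=O)N(C)C`, is a dimethylamide with a terminal alkene. C8-C3 rises to a double bond, and C3 is its methylene end. C8 bears the methyl group, the amide carbonyl carbon and C3, and is no longer a stereocentre. The other, `O=[C:6]=[O:7]`, is carbon dioxide. O7-C6 rises to a double bond, and C6 has only its two oxygens as partners. Each of these two double bonds joins atoms already bonded in the ring. Reaction energies are differences between the separate, relaxed molecules of the two sides; the two levels differ in how the energy is computed, not in the structures: the geometries are those of B3LYP-D3(BJ)/def2-SVP; all energies are electronic energies in the gas phase. At M06-2X/def2-TZVP this step's reaction energy is -10.9 kcal/mol; at ωB97M-V/def2-TZVP it is -9.8 kcal/mol; the shift is +1.1 kcal/mol. Among the 172 steps counted for this class, the median shift is +1.9 kcal/mol, with eight of ten between +1.2 kcal/mol and +2.3 kcal/mol; among those counted, this step lies under that span. With a further step of this class in hand, add 1.9 kcal/mol to its reaction energy at M06-2X/def2-TZVP to estimate the one at ωB97M-V/def2-TZVP, allowing 0.7 kcal/mol, as far as that span reaches from the median; it is the shift's spread that the margin measures: how near either level comes to the true value is another matter. Worked on this step, -10.9 kcal/mol plus 1.9 kcal/mol makes -9.0 kcal/mol, where ωB97M-V/def2-TZVP gives -9.8 kcal/mol, a gap of 0.8 kcal/mol, outside the margin.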